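This case opens at the reactant end of the path, where each partner still has all its bonds as drawn. The reaction is `c1ccc([N-:2][N+:4]#[CH:5])cc1.c1ccc([C:8]#[CH:6])nc1>>c1ccc(-[n:2]2[n:4][cH:5][c:8](-c3ccccn3)[cH:6]2)cc1`. As drawn, from left to right, this step is a 1,3-dipolar cycloaddition of a nitrile imine to an alkyne.

One partner, `[CH:5]#[N+:4][N-:2]c1ccccc1`, contains a chain of three atoms: N2 carries a phenyl ring and the formal negative charge, N4 carries the formal positive charge, and C5, which bears one hydrogen, is joined to N4 by a triple bond. The other partner, `[CH:6]#[C:8]c1ccccn1`, has a triple bond between C8 and C6: C6 bears a hydrogen, and C8 is attached to a pyridine ring at the carbon next to the ring nitrogen. In the product as drawn, `c1ccc(-n2cc(-c3ccccn3)cn2)cc1`, a new five-membered ring holds two neighbouring nitrogen atoms, with the phenyl ring on one of them and the pyridine ring on a ring carbon; the formal charges are gone.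

Two bonds form: C5-C8 and N2-C6. The drawing fixes the pairing: the pyridine-bearing carbon C8 meets C5, and the hydrogen-bearing carbon C6 meets N2, so a ring closes. C5-N4 and C8-C6 are drawn as triple bonds in the reactants, and both belong to the ring in the product. The drawing leaves the path itself open, and that is a matter for the calculation.

What follows is electronic energy at B3LYP-D3(BJ)/def2-SVP in the gas phase, with each barrier counted from the complex of the two partners, wherever nothing else is named. In addition, the bond orders are of Wiberg's kind, in the IAO basis.

Where in the stretch of changing bonds does the transition state lie? The transition state is reached at 20% of the stretch of the path in which the bonds change. The atoms to inspect at that point are C5 with C8, and N2 with C6. 20% of the way along the stretch of the path in which the bonds change, the electronic energy at B3LYP-D3(BJ)/def2-SVP in the gas phase lies 13.8 kcal/mol above the complex of the two partners; C5-C8 measures 2.30 Å (bond order 0.21), N2-C6 measures 2.51 Å (0.16).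

How high is this transition state? The calculation assigns it a barrier of 13.8 kcal/mol above the complex of the two partners, in electronic energy at B3LYP-D3(BJ)/def2-SVP in the gas phase. Beside it stands a barrier of 14.1 kcal/mol above the complex of the two partners, in electronic energy at ωB97M-V/def2-TZVP//B3LYP-D3(BJ)/def2-SVP in the gas phase.

How far have the two forming bonds come at the transition state? Early or late is judged here by the bond orders: on average the two forming bonds have come 15% of their way at the transition state (early under 40%, late over 60%), which makes it early; the place on the way, in per cent of the stretch, is a second measure. Along the path the bonds change in one stage.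

Next, C5-C8 and N2-C6 are again the bonds to inspect. 74% of the way along the stretch of the path in which the bonds change, the electronic energy at B3LYP-D3(BJ)/def2-SVP in the gas phase lies 36.6 kcal/mol below the complex of the two partners; C5-C8 measures 1.50 Å (bond order 1.08), N2-C6 measures 1.90 Å (0.85). The path goes on beyond the point at 74% of that stretch: the energy there is still 63.6 kcal/mol above the minimum at the product end of the path. Overall, the calculation finds a -100.2 kcal/mol reaction energy between the minima at the two ends of the path, in electronic energy at B3LYP-D3(BJ)/def2-SVP in the gas phase.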